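`CO/[C:5]([C:1](C(F)(F)F)=[O:4])=[C:2](\C)[O:8][C:9](C)=O`

Start with the reactant as drawn and look at what sits on the reacting atoms. C1 carries a trifluoromethyl group and the carbonyl oxygen O4. Its neighbour C5 carries a methoxy group. C2 carries a methyl group and O8, and O8 holds the acetyl carbon C9. Here is the whole step: `CO/[C:5]([C:1](C(F)(F)F)=[O:4])=[C:2](\C)[O:8][C:9](C)=O>>CO/[C:5](=[C:1](\C(F)(F)F)[O:4][C:9](C)=O)[C:2](C)=[O:8]`. The step drawn here, read from left to right, is a 1,5-shift of an acyl group between the two oxygens of an enol ester of a 1,3-dicarbonyl compound.

What has to change? O4-C9 forms and O8-C9 breaks. C1-C5 and C2-O8 each rise to a double bond, while O4-C1 and C5-C2 each drop to a single bond.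

What would you expect from the structures alone? The forecaster reasoned that O4 would be a weak nucleophile because the fluorines pull electron density away. It expected O8 to leave easily and, mistakenly, the methoxy group to help push electron density toward O4; in the reactant, that group's lone pair donates toward C2 instead. The forecaster concluded that the barrier would come from balancing the poor nucleophile against the good leaving group and a preorganised geometry. For the two ends of the step, the forecaster reasoned that a ketone carbonyl next to the trifluoromethyl group would be destabilised and that a methyl ketone would be a comfortable carbonyl. It concluded that moving the carbonyl away from the trifluoromethyl group should be downhill.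

So how high is the barrier? The level is ωB97M-V/def2-TZVP//B3LYP-D3(BJ)/def2-SVP in the gas phase and the energies are given in electronic energy, unless something else is named; a barrier is counted from the reactant at its lowest located minimum. The calculation gives a barrier in electronic energy above the reactant at its lowest located minimum at ωB97M-V/def2-TZVP//B3LYP-D3(BJ)/def2-SVP in the gas phase that comes to 17.2 kcal/mol. The blind forecast of 28.0 kcal/mol for the barrier in electronic energy above the reactant at its lowest located minimum at ωB97M-V/def2-TZVP//B3LYP-D3(BJ)/def2-SVP in the gas phase came out 10.8 kcal/mol too high.

Now walk through the kinds of energy. With zero-point energy included, you have a barrier in electronic energy with zero-point energy above the reactant at its lowest located minimum at ωB97M-V/def2-TZVP//B3LYP-D3(BJ)/def2-SVP in the gas phase that comes to 16.6 kcal/mol. The enthalpy version is a barrier in enthalpy above the reactant at its lowest located minimum at ωB97M-V/def2-TZVP//B3LYP-D3(BJ)/def2-SVP in the gas phase that comes to 16.1 kcal/mol.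

The free energy of activation is the free-energy gap between the saddle point and the reactant minimum, with the thermal and entropy terms of both included.

For that quantity you find a barrier in free energy (harmonic, 1 atm) above the reactant at its lowest located minimum at ωB97M-V/def2-TZVP//B3LYP-D3(BJ)/def2-SVP in the gas phase that comes to 17.8 kcal/mol. Treat the low modes differently and you get a barrier in free energy (low modes after Grimme, 1 atm) above the reactant at its lowest located minimum at ωB97M-V/def2-TZVP//B3LYP-D3(BJ)/def2-SVP in the gas phase that comes to 17.3 kcal/mol. Next comes the standard state, which gives a barrier in free energy (harmonic, 1 M) above the reactant at its lowest located minimum at ωB97M-V/def2-TZVP//B3LYP-D3(BJ)/def2-SVP in the gas phase that comes to 17.8 kcal/mol. With both changes you arrive at a barrier in free energy (low modes after Grimme, 1 M) above the reactant at its lowest located minimum at ωB97M-V/def2-TZVP//B3LYP-D3(BJ)/def2-SVP in the gas phase that comes to 17.3 kcal/mol.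

What do other methods make of the same geometries? Keeping the structures of the saddle point and of the minima on both sides as B3LYP-D3(BJ)/def2-SVP gave them, the barrier in electronic energy above the reactant at its lowest located minimum in the gas phase is 14.8 kcal/mol at B3LYP-D3(BJ)/def2-SVP, 14.6 kcal/mol at B3LYP-D3(BJ)/def2-TZVP, 19.6 kcal/mol at M06-2X/6-31G(d), 17.8 kcal/mol at ωB97X-D/def2-TZVP and 17.2 kcal/mol at ωB97M-V/def2-TZVP. Now take each against the level of the geometry. Set against B3LYP-D3(BJ)/def2-SVP, B3LYP-D3(BJ)/def2-TZVP//B3LYP-D3(BJ)/def2-SVP moves the barrier, counted from the reactant at its lowest located minimum, by 0.2 kcal/mol, which counts as about the same, both in electronic energy in the gas phase. Next, set against B3LYP-D3(BJ)/def2-SVP, M06-2X/6-31G(d)//B3LYP-D3(BJ)/def2-SVP raises the barrier, counted from the reactant at its lowest located minimum, by 4.8 kcal/mol, both in electronic energy in the gas phase. And then, set against B3LYP-D3(BJ)/def2-SVP, ωB97X-D/def2-TZVP//B3LYP-D3(BJ)/def2-SVP raises the barrier, counted from the reactant at its lowest located minimum, by 3.0 kcal/mol, both in electronic energy in the gas phase.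

Last come the continuum models. First, going from the gas phase to a conductor-like polarizable continuum model of acetonitrile at B3LYP-D3(BJ)/def2-SVP, in electronic energy, moves the barrier, counted from the reactant at its lowest located minimum, by 0.4 kcal/mol, which counts as about the same. With the other model of that solvent, going from the gas phase to the SMD (solvation model based on density) continuum model of acetonitrile at B3LYP-D3(BJ)/def2-SVP, in electronic energy, moves the barrier, counted from the reactant at its lowest located minimum, by 0.1 kcal/mol, which counts as about the same. Then the second solvent: going from the gas phase to a conductor-like polarizable continuum model of toluene at B3LYP-D3(BJ)/def2-SVP, in electronic energy, moves the barrier, counted from the reactant at its lowest located minimum, by 0.2 kcal/mol, which counts as about the same. And its other model: going from the gas phase to the SMD (solvation model based on density) continuum model of toluene at B3LYP-D3(BJ)/def2-SVP, in electronic energy, moves the barrier, counted from the reactant at its lowest located minimum, by 0.1 kcal/mol, which counts as about the same.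

Where does the step lead? The path has a reaction energy of 0.0 kcal/mol in electronic energy between the minima at the two ends of the path at ωB97M-V/def2-TZVP//B3LYP-D3(BJ)/def2-SVP in the gas phase. The step also shows a reaction energy of 0.0 kcal/mol in electronic energy between the separate, relaxed molecules of the two sides at ωB97M-V/def2-TZVP//B3LYP-D3(BJ)/def2-SVP in the gas phase. The geometry's own method gives a reaction energy of 0.6 kcal/mol in electronic energy between the minima at the two ends of the path at B3LYP-D3(BJ)/def2-SVP in the gas phase. As for the balance of the two sides, the blind forecast of -4.0 kcal/mol for the reaction energy in electronic energy between the separate, relaxed molecules of the two sides at ωB97M-V/def2-TZVP//B3LYP-D3(BJ)/def2-SVP in the gas phase came out 4.0 kcal/mol too low.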